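On seeing the structures, the forecaster thought of an ene-like cyclic addition in which a saturated hydrocarbon would have to serve as the hydrogen source. The reaction is `[H]/[N:5]=[C:4](\N)[N:8]=[C:6](N)N.C[CH3:3]>>C[CH2:3][C:6](N)(N)[N:8]=[C:4](N)[NH2:5]`. As drawn, C3-C6 forms, N5-H3 forms and C3-H3 breaks, and H3, C3, C6, N8, C4 and N5 are the reacting atoms. To name the two molecules, partner A is `C[CH3:3]`, which bears H3 and C3, and partner B is `[H]/[N:5]=[C:4](\N)[N:8]=[C:6](N)N`, which bears C4, N5, C6 and N8.

The forecaster reasoned that the carbon-hydrogen bond of the hydrocarbon would be strong and would lack any neighbouring unsaturation to support the carbon as its hydrogen leaves. It expected the hydrogen transfer to be costly for that reason. The forecaster argued that the two amino groups on C6 would push electron density toward that carbon, so that it should be reluctant to accept a new carbon substituent. It also expected a price for turning C6 into a saturated centre and for interrupting the conjugation of the nitrogen framework. From both arguments the forecaster concluded that the barrier should lie above what allylic hydrogen sources would need. For the geometry, the forecaster pictured the hydrogen displaced toward the accepting nitrogen while the carbon-carbon contact would still be long. The forecaster judged the breaking and forming coordinates to be equally advanced, so it expected a central transition state.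

The first matter to take up in the calculation is the geometry of the saddle point. The reacting atoms close a ring of six atoms there, and the structure is characterised by a single imaginary frequency of 650i cm-1. The optimised saddle point has C3-C6 at 2.39 Å at the transition state, against C3-C6 at 1.56 Å at the product end of the path. For this carbon-carbon distance, the blind forecast of 2.20 Å for C3-C6 at the transition state came out 0.19 Å too short. The bond that gives up the hydrogen starts with C3-H3 at 1.10 Å at the reactant end of the path and is found with C3-H3 at 1.65 Å at the transition state. The forecast of 1.38 Å for C3-H3 came out 0.27 Å too short. On the receiving side the structure shows N5-H3 at 1.13 Å, to be set beside N5-H3 at 1.01 Å at the product end of the path.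

Lengths alone do not say how far each bond has come, and for that a bond-order analysis is used: the charges are IAO charges and the bond orders are of Wiberg's kind, in the IAO basis, at B3LYP-D3(BJ)/def2-SVP. By this count, C3-H3 stands at 75% of its change in bond order at the transition state, and N5-H3 stands at 71% of its change in bond order. For the carbon-carbon bond, C3-C6 stands at 35% of its change in bond order. Over the whole set, on average the three forming and breaking bonds stand at 60% of their change in bond order. As to where the saddle point lies on the path, the blind forecast that the transition state would be central does not hold: the saddle point is late.

The remaining question is the height of the climb. A word on conventions is needed here: what follows is electronic energy at ωB97M-V/def2-TZVP on geometries from B3LYP-D3(BJ)/def2-SVP in the gas phase wherever nothing else is named, with each barrier counted from the separated molecules. Splitting the energy at the geometry level between the two molecules, the analysis assigns 60.0 kcal/mol of electronic energy to distort partner A into its transition-state shape at B3LYP-D3(BJ)/def2-SVP in the gas phase. The other molecule requires 29.2 kcal/mol of electronic energy to distort partner B into its transition-state shape at B3LYP-D3(BJ)/def2-SVP in the gas phase. Set against these costs is an electronic interaction energy of -37.9 kcal/mol between the two distorted partners at the transition state at B3LYP-D3(BJ)/def2-SVP in the gas phase. At the level of the geometry optimisation itself the result is a 51.2 kcal/mol barrier in electronic energy above the separated molecules at B3LYP-D3(BJ)/def2-SVP in the gas phase. The refined single-point energy yields a 56.2 kcal/mol barrier in electronic energy above the separated molecules at ωB97M-V/def2-TZVP//B3LYP-D3(BJ)/def2-SVP in the gas phase. Regarding this quantity, the blind forecast of 57.0 kcal/mol for the barrier in electronic energy above the separated molecules at ωB97M-V/def2-TZVP//B3LYP-D3(BJ)/def2-SVP in the gas phase came out 0.8 kcal/mol too high, which counts as a hit.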